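Both reactions start from the same alkyne, `CC#Cc1ccco1`, which carries a furan ring on one alkyne carbon and a methyl group on the other. Both also follow the same plan: a diazo compound adds across the triple bond, and a ring of five atoms closes. With labels, the methyl case is drawn as `C[CH:4]=[N+:9]=[N-:8].C[C:1]#[C:3]c1ccco1>>C[C@H:4]1[N:9]=[N:8][C:1](C)=[C:3]1c1ccco1`. Here C3 is the alkyne carbon with the furan ring, and C1 is the one with the methyl group. C4-C3 forms at one end of the diazo unit, and N8-C1 forms at the other. In the drawn product, N9 and N8 share a double bond, C1 and C3 share a double bond, C4-N9 has dropped to a single bond, and C4 is a ring carbon with one hydrogen.

One thing differs: the group on C4, a methyl group in `C[CH:4]=[N+:9]=[N-:8]` and a methoxycarbonyl group in `COC(=O)[CH:4]=[N+:9]=[N-:8]`. C4 gains a bond in this reaction: the swap sits right on a reacting atom, and the alkyne stays untouched.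

What does the swap do to the barrier? What happens at C4-C3, the bond on the changed atom, and at N8-C1, the bond at the other end of the diazo unit? Where does each reaction end up?

Here the level is ωB97M-V/def2-TZVP//B3LYP-D3(BJ)/def2-SVP in the gas phase, energies are told in electronic energy and a barrier is measured from the separated molecules, save where something else is named. In the calculation, from the methyl member to the methoxycarbonyl member the barrier in electronic energy above the separated molecules at ωB97M-V/def2-TZVP//B3LYP-D3(BJ)/def2-SVP in the gas phase goes up by 6.4 kcal/mol, from 13.4 kcal/mol to 19.8 kcal/mol.

Now to the transition state of each member, bond by bond. Charges are IAO charges and bond orders are Wiberg bond orders in the IAO basis, at B3LYP-D3(BJ)/def2-SVP. Start at the changed carbon, where C4-C3 forms. The optimised structures show C4-C3 measuring 2.29 Å at the transition state of the methyl member, and C4-C3 measuring 2.26 Å at the transition state of the methoxycarbonyl member. Then the other new bond: N8-C1 at the transition state of the methyl member, 2.32 Å, is longer than that bond at the transition state of the methoxycarbonyl member, 2.20 Å. The transition state is early in both members.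

Next, the charges on the reacting atoms, starting again at the changed carbon: the charge on C4 at the transition state of the methyl member, -0.12 e, is more positive than that at the transition state of the methoxycarbonyl member, -0.17 e. At the nitrogen that bonds to the alkyne, the charge on N8 at the transition state of the methyl member, -0.12 e, is more negative than that at the transition state of the methoxycarbonyl member, -0.07 e. At its alkyne partner, the charge on C1 at the transition state of the methyl member, -0.04 e, and that at the transition state of the methoxycarbonyl member, -0.03 e, are about the same.

Then the end of the path, with the ring closed: the reaction energy in electronic energy between the separate, relaxed molecules of the two sides at ωB97M-V/def2-TZVP//B3LYP-D3(BJ)/def2-SVP in the gas phase for the methyl member, -60.9 kcal/mol, is lower than that for the methoxycarbonyl member, -50.2 kcal/mol.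

And the N8-C1 distance at the transition state, how does it go with the barrier in these two reactions?

In this pair the lower barrier in electronic energy above the separated molecules at ωB97M-V/def2-TZVP//B3LYP-D3(BJ)/def2-SVP in the gas phase goes with the longer N8-C1 distance at the transition state.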